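Question: which bonds change in the step `FC(F)(F)O[C:10]1=[CH:9][C:6](=[O:7])[C:4](=[O:8])[O:1]1>>FC(F)(F)O[C:10]([CH:9]=[C:6]=[O:7])=[O:1].[C-:4]#[O+:8]`, and how high is its barrier? The reactant `[O:7]=[C:6]1[CH:9]=[C:10](OC(F)(F)F)[O:1][C:4]1=[O:8]` is a five-membered ring of O1, C4, C6, C9 and C10. C10 carries the trifluoromethoxy group and is joined to the ring oxygen O1 by a single bond and to C9 by a double bond. C9 bears the one hydrogen of the ring. C6 is a carbonyl carbon with O7 on it, and its neighbour C4 is a second carbonyl carbon with O8 on it, closing the ring through O1. Two carbonyl carbons thus stand side by side, and C4 is bonded to nothing but C6, O1 and O8.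

The products are `[O:7]=[C:6]=[CH:9][C:10](=[O:1])OC(F)(F)F` and `[C-:4]#[O+:8]`, and the two atoms of carbon monoxide are C4 and O8. So C4 has to part from both its ring neighbours: O1-C4 breaks and C4-C6 breaks. These are the two bonds that break, no bond forms, the ring is gone, and one molecule becomes two. C4 is left with O8 alone, and C4-O8 rises to the triple bond drawn in carbon monoxide, with a formal negative charge on C4 and a formal positive charge on O8. O1 is left with C10 alone, and O1-C10 rises to a double bond. C10 cannot hold a double bond to O1 and a double bond to C9 beside its trifluoromethoxy oxygen, so C9-C10 drops to a single bond. C6 now has C9 and O7 as its neighbours, and C6-C9 rises to a double bond. The fragment that remains is a ketene, with C9 double-bonded to C6 and C6 double-bonded to O7, attached through C9 to the carbonyl carbon C10, which still bears the trifluoromethoxy group.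

Each number in a solvent rests on single points at the gas-phase geometries, in electronic energy at B3LYP-D3(BJ)/def2-SVP, and is set against the gas phase; the barrier is counted from the minimum at the reactant end of the path; up to 0.5 kcal/mol counts as about the same. For this loss of carbon monoxide from the ring, the calculation gives a barrier of 14.9 kcal/mol in the gas phase. Acetonitrile raises the barrier by 2.1 kcal/mol in the conductor-like model and raises it by 2.7 kcal/mol in SMD. Toluene raises the barrier by 1.1 kcal/mol in the conductor-like model and raises it by 1.6 kcal/mol in SMD. Acetonitrile leaves the barrier 1.0 kcal/mol above where toluene leaves it, both in the conductor-like model. The charges are IAO charges. The labelled atoms are the ring atoms O1, C4, C6, C9 and C10 and the two carbonyl oxygens O7 and O8, and the bonds changing at them are O1-C4 and C4-C6, which break, O1-C10 and C6-C9, which rise to double bonds, C4-O8, which rises to a triple bond, and C9-C10, which drops to a single bond. At the transition state the labelled atoms bear about as much charge, signs aside, as at the reactant end of the path. In every 100 steps computed alike whose labelled atoms bear about as much charge, signs aside, at the transition state, acetonitrile in the conductor-like model lowers the barrier in 48, raises it in 17 and leaves it about the same in 35: this step belongs to the 17 with the higher barrier; in SMD acetonitrile raises this step's barrier.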